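Two bonds have to be made in `C[C:8](C)=[S+:7][O-:5].FC(F)C[C:9]#[CH:3]>>C[C:8]1(C)[S:7][O:5][CH:3]=[C:9]1CC(F)F`: C8-C9 and O5-C3. The step drawn here, read from left to right, is a 1,3-dipolar cycloaddition of a sulfine (a thiocarbonyl oxide) to an alkyne. In the drawing, C8 carries two methyl groups and is joined to S7, which bears O5, while C9 carries the difluoroethyl group and C3 is the alkyne end with its hydrogen. What is given up as drawn is bond order: C8-S7 drops to a single bond, and C9-C3, a triple bond in the alkyne, drops to a double bond. The product holds a ring of five atoms: C8, S7, O5, C3 and C9.

How high is the saddle point between these structures? In which kind of energy is that height quoted, and from which starting point is it counted? Unless something else is named, barriers are counted from the separated molecules and given in electronic energy, in the gas phase, at ωB97M-V/def2-TZVP//B3LYP-D3(BJ)/def2-SVP. On that convention the calculation gives the step a 24.9 kcal/mol barrier at ωB97M-V/def2-TZVP//B3LYP-D3(BJ)/def2-SVP in the gas phase, in electronic energy, above the separated molecules.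

The next kind of energy carries the zero-point term, and there the step has a 26.0 kcal/mol barrier at ωB97M-V/def2-TZVP//B3LYP-D3(BJ)/def2-SVP in the gas phase, in electronic energy with zero-point energy, above the separated molecules. Thermal terms lead on to the enthalpy, where the saddle point shows a 25.4 kcal/mol barrier at ωB97M-V/def2-TZVP//B3LYP-D3(BJ)/def2-SVP in the gas phase, in enthalpy, above the separated molecules. Free energy comes next, and the calculation places a 38.7 kcal/mol barrier at ωB97M-V/def2-TZVP//B3LYP-D3(BJ)/def2-SVP in the gas phase, in free energy (harmonic, 1 atm), above the separated molecules on this step. How the low modes are treated is a further question, and the treatment after Grimme yields a 39.6 kcal/mol barrier at ωB97M-V/def2-TZVP//B3LYP-D3(BJ)/def2-SVP in the gas phase, in free energy (low modes after Grimme, 1 atm), above the separated molecules.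

A standard state names the reference pressure or concentration of each molecule at which a free energy is quoted, and for dissolved molecules that reference is a molar concentration. On the molar scale the step has a 36.9 kcal/mol barrier at ωB97M-V/def2-TZVP//B3LYP-D3(BJ)/def2-SVP in the gas phase, in free energy (harmonic, 1 M), above the separated molecules. The low-mode treatment on that scale yields a 37.7 kcal/mol barrier at ωB97M-V/def2-TZVP//B3LYP-D3(BJ)/def2-SVP in the gas phase, in free energy (low modes after Grimme, 1 M), above the separated molecules.

From where is the barrier counted? The two molecules also meet in a complex at the reactant end of the path, and this minimum is a starting point of its own. From there the calculation has a 31.2 kcal/mol barrier at ωB97M-V/def2-TZVP//B3LYP-D3(BJ)/def2-SVP in the gas phase, in electronic energy, above the complex of the two partners. Counted from the complex of the two partners the barrier in electronic energy at B3LYP-D3(BJ)/def2-SVP in the gas phase is 10.0 kcal/mol higher than counted from the separated molecules. One caution: in a basis of this size each partner borrows the other's basis functions once the two are close, which lowers the complex and the transition state by a few kcal/mol against the separated molecules (basis-set superposition).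

The path ends with a reaction energy of -40.2 kcal/mol at ωB97M-V/def2-TZVP//B3LYP-D3(BJ)/def2-SVP in the gas phase, in electronic energy, between the minima at the two ends of the path. The path shows a reaction energy of -48.6 kcal/mol at B3LYP-D3(BJ)/def2-SVP in the gas phase, in electronic energy, between the minima at the two ends of the path.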